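`CS[C:3](=[S:8])[O:9][CH2:7][CH2:6]OC(C)C>>CS[C:3]([SH:8])=[O:9].CC(C)O[CH:6]=[CH2:7]`

`CS[C:3](=[S:8])[O:9][CH2:7][CH2:6]CC#N>>CS[C:3]([SH:8])=[O:9].N#CC[CH:6]=[CH2:7]`

Taken from left to right as drawn, each of the two reactions is a Chugaev elimination.

The isopropoxy member and the cyanomethyl member differ in a single group, the one on C6: an isopropoxy group in the isopropoxy member, a cyanomethyl group in the cyanomethyl member. On the left-hand side of each reaction stands one molecule. Its carbon C3 carries a methylsulfanyl group, a double bond to S8 and a single bond to O9; O9 is bound to the methylene carbon C7, and C7 to C6, which bears H6 and the varied group. On the right-hand side stand two molecules: one holds C3, O9, S8 and H6, the other is an alkene built from C6, C7 and the varied group. In both reactions the H6-S8 bond forms, while the H6-C6 bond and the C7-O9 bond break. C6-C7 rises to a double bond, O9-C3 rises to a double bond, and C3-S8 drops to a single bond. The varied group stands on C6, an atom whose bonds change, on both sides of each reaction. In the isopropoxy member its oxygen is the atom bound to C6. In the cyanomethyl member its methylene carbon is bound to C6, and the cyano group stands on that methylene carbon, one atom away from C6.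

The four numbers rest on the structures optimised at B3LYP-D3(BJ)/def2-SVP, on which the harmonic frequencies are computed at the same level; one definition serves both members: right-hand side less left-hand side, taken between the separate, relaxed molecules of the two sides; the four reaction energies are computed at B3LYP-D3(BJ)/def2-SVP for the gas phase; lower means more negative or less positive, and a lower member is named only where the two differ by more than 1.0 kcal/mol; in the free energies the temperature is 298.15 K and each molecule is an ideal gas at 1 atm; both reactions split one molecule into two; the entropy gained with the new free motion enters only the free energy, with a minus sign.

In electronic energy the reaction energy of the isopropoxy member is 8.0 kcal/mol and that of the cyanomethyl member 16.0 kcal/mol; the two differ by 8.0 kcal/mol, with the isopropoxy member the lower.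

The isopropoxy member has a reaction energy of -9.2 kcal/mol in free energy, the cyanomethyl member one of -2.4 kcal/mol: a difference of 6.8 kcal/mol, and the isopropoxy member lies lower.

The difference, the cyanomethyl member's reaction energy less the isopropoxy member's, is itself a reaction energy: that of a formal exchange, the cyanomethyl member's reaction run forwards and the isopropoxy member's run backwards.

The shifts from electronic energy to free energy are -17.2 kcal/mol (the isopropoxy member) and -18.4 kcal/mol (the cyanomethyl member); the difference was +8.0 kcal/mol and becomes +6.8 kcal/mol: a change of 1.2 kcal/mol.

For this class the count runs over 124 pairs, which draw on 141 reactions: one reaction energy shifts by 18.4 kcal/mol and a pair's difference by 0.6 kcal/mol (median sizes); in eight pairs out of ten the difference changes by 1.0 kcal/mol at most; for the 96 pairs that can be ranked in electronic energy, the ranking in free energy is the same in 85, reversed in none and too close to call in 11; the pairs counted for the class include this pair.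

On a further pair from this class, take the difference as it stands in electronic energy and use that value in free energy: eight pairs out of ten stay within 1.0 kcal/mol; the ranking is kept in 85 of 96 ranked pairs; single reaction energies are shifted at least twice as much, 18.4 kcal/mol against 0.6 kcal/mol in the median; the counts compare one setting with the other and give no verdict on the harmonic treatment.

For this pair the rule is off by 1.2 kcal/mol, a miss outside the 1.0 kcal/mol that covers eight pairs in ten; the ranking is the same both times: the isopropoxy member lies lower in electronic energy and in free energy.

How often such an estimate holds was counted on some computed cases of the class; for further cases it may hold less often.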